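The problem as set: the three-membered ring compound `[H]/N=C1\C(=O)C1CC` is converted to the open-chain product `CCC(=O)C=C=N`, in the labelled form `[H]/N=[C:8]1\[C:1](=O)[CH:6]1[CH2:3]C>>C[CH2:3][C:1](=O)[CH:6]=[C:8]=N`. How high is the barrier of this step, and what is its reaction energy? On the convention of the answer: barriers are counted from the reactant as the data set optimised it on its own; unless something else is named they are given in electronic energy, in the gas phase, at B3LYP-D3/TZVP. Bond orders and charges are ours, at B3LYP-D3(BJ)/def2-SVP on the geometries of the RGD1 data set; the energies are that set's own, at B3LYP-D3/TZVP; the set assigned the saddle point to this reaction with a trained classifier, and it reports no path followed from it at a DFT level. The data set lists this step in the opposite direction: the side told here as the reactant is the one that it lists as the product, and the barrier told here is counted from the data set's own energies of the saddle point and of that side.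

The solution begins with the drawn structures. In the reactant, C1, C6 and C8 make up a ring of three carbon atoms. C1 carries the carbonyl oxygen, C8 carries the imine nitrogen, and C6 bears one hydrogen and the ethyl group, which is attached through C3. In the product the ring is gone. C3 is bonded to C1, so the ethyl group now stands on the carbonyl carbon, and C6 lies between C1 and C8 in an open chain whose end is a cumulated pair of double bonds. Setting the two drawings side by side gives the list of changes. C3-C6 breaks. C1-C8 breaks. C3-C1 forms. C6-C8 rises to a double bond. The four reacting atoms C3, C6, C8 and C1 form a ring of four atoms at the transition state. What a solver has to decide is how each of the two breaking bonds stands at the saddle point, and what such a reorganisation costs.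

The forecaster reasoned that opening the ring alone would leave an unfavourable fragment at C1, so the shift of the ethyl carbon should accompany the opening. It reasoned that a primary alkyl carbon migrates less readily than hydrogen or aryl, so the ring bond between C1 and C8 should be substantially stretched at the saddle point. The forecaster thought that the carbonyl and imine groups would stabilise developing charges and would let that bond loosen before the shift is complete. The migrating carbon was expected to bridge C6 and C1, with its old bond to C6 lengthened but not given up. For the energy, the forecaster argued that reorganising two bonds at once through a three-centre arrangement should be costly, and that the opening of the small ring would offset only a part of that cost.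

For the geometry of the saddle point the calculation gives C3-C6 at 2.46 Å and C1-C8 at 1.58 Å and C3-C1 at 2.26 Å at the transition state. On the bond of the migrating carbon to its old partner: the forecast of 2.05 Å for C3-C6 was 0.41 Å too short. On the ring bond: the forecast of 2.15 Å for C1-C8 was 0.57 Å too long. The two breaking bonds can be set against each other directly: C1-C8 at the transition state, 1.58 Å, is shorter than C3-C6, 2.46 Å.

The lengths alone do not say how much bonding remains, and for that a definition is needed: bond orders are Wiberg bond orders in the IAO basis and charges are IAO charges, at B3LYP-D3(BJ)/def2-SVP on the data set's geometries. The calculation gives a C3-C6 bond order of 0.29 at the transition state and a C1-C8 bond order of 0.73. Expressed as shares of the change between the reactant and the product, C3-C6 stands at 71% of its change in bond order, and C1-C8 stands at 25% of its change in bond order. On these two: C3-C6 is further along than C1-C8 at the transition state. For the new bond of the ethyl carbon, C3-C1 stands at 21% of its change in bond order at the transition state. Over the whole set, on average the three forming and breaking bonds stand at 39% of their change in bond order, and the saddle point is early. The charges on the migrating carbon and on its new partner come out as -0.15 e on C3 at the transition state and 0.30 e on C1.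

There remains the height of the saddle point. The calculation gives a barrier of 59.7 kcal/mol in electronic energy at B3LYP-D3/TZVP in the gas phase (above the reactant as the data set optimised it on its own). On that quantity: the blind forecast of 47.0 kcal/mol for the barrier in electronic energy at B3LYP-D3/TZVP in the gas phase (above the reactant as the data set optimised it on its own) was 12.7 kcal/mol too low. For the balance between the two sides the calculation gives a reaction energy in electronic energy at B3LYP-D3/TZVP in the gas phase (between the molecules of the two sides, each as the data set optimised it on its own) that comes to -40.5 kcal/mol. The way back from the open chain has a reverse barrier in electronic energy at B3LYP-D3/TZVP in the gas phase (above the product as the data set optimised it on its own) that comes to 100.3 kcal/mol.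

In short: a barrier of 59.7 kcal/mol in electronic energy at B3LYP-D3/TZVP in the gas phase (above the reactant as the data set optimised it on its own); a reaction energy of -40.5 kcal/mol in electronic energy at B3LYP-D3/TZVP in the gas phase (between the molecules of the two sides, each as the data set optimised it on its own).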